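Bonds to sort out, by label, in `C[N:4]1[C:8](=O)[CH2:7][C@H:6]1N>>N[CH:6]=[CH2:7].C[N:4]=[C:8]=O`: C7-C8, C6-N4, C6-C7 and N4-C8. A carbon-carbon bond breaks, a carbon-nitrogen bond breaks, a carbon-carbon single bond becomes a double bond and a carbon-nitrogen single bond becomes a double bond: this step and the other members of its class, steps that start from one molecule, taken from two public data sets and computed anew, share this pattern of bonds. For the class it counts which bonds change and which of them share an atom, nothing else in the molecule; no member has more than 9 non-hydrogen atoms.

The reactant is a beta-lactam, a ring of four atoms running N4, C8, C7, C6 and back to N4. N4 is the ring nitrogen and carries a methyl group. C8 is the carbonyl carbon, with its oxygen outside the ring, and its bond to N4 is the amide bond. C7 is a methylene between C8 and C6, with two hydrogens. C6 carries one hydrogen and an amino group, and it is the one stereocentre of the molecule.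

C7-C8 breaks and C6-N4 breaks. These two bonds lie opposite each other in the ring, and cutting both leaves two pairs of ring atoms, C6 with C7 and N4 with C8. At the saddle point the reacting atoms C6, C7, C8 and N4 form a ring of four atoms. C6-C7 rises to a double bond, and N4-C8 rises to a double bond. One molecule gives two. The first is vinylamine: its new double bond joins C6, now bearing the amino group and one hydrogen, to a methylene end at C7. The second is methyl isocyanate: C8 now bears double bonds to both N4 and oxygen.

The two barriers are taken from the minimum at the reactant end of the path; one level serves throughout, B3LYP-D3(BJ)/def2-SVP, for geometries and harmonic frequencies too; free energies are for an ideal gas at 1 atm, 298.15 K; in this class one molecule passes through the saddle point. A Gibbs free energy of activation adds to the electronic barrier the changes in zero-point energy, thermal enthalpy and, times minus the temperature, entropy. In electronic energy the barrier is 35.2 kcal/mol, in free energy 33.0 kcal/mol: this step's correction comes to -2.2 kcal/mol. Taken alone the entropy term amounts to -0.4 kcal/mol; with one molecule, translation is kept and rotation nearly so, and what changes is vibration. Among 77 steps of this class the correction runs from -4.7 kcal/mol to -2.2 kcal/mol in four cases of five, with -3.5 kcal/mol as its median; the step told here lies at the upper end of that range. With only the electronic barrier of a further step in hand: take off 3.5 kcal/mol, keep 1.3 kcal/mol as margin; at least four of five counted steps lay inside. Tried on this step: 35.2 kcal/mol with 3.5 kcal/mol taken off comes to 31.7 kcal/mol; the calculation gives 33.0 kcal/mol: 1.3 kcal/mol off, inside the margin.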